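`CC(C)[S@:4](=[O:1])[S:3][CH2:8]c1ccc(C(F)(F)F)cc1`

Bonds to make and break here: H8-O1 has to form, H8-C8 and S3-S4 have to break, all in `CC(C)[S@:4](=[O:1])[S:3][CH2:8]c1ccc(C(F)(F)F)cc1>>CC(C)[S:4][OH:1].FC(F)(F)c1ccc([CH:8]=[S:3])cc1`. As drawn, from left to right, this step is a syn elimination of a thiosulfinate over five centres, giving a thiocarbonyl compound and a sulfenic acid. One molecule goes in, and it carries no formal charge. S4 is the stereocentre, drawn with a defined configuration, and it bears three things: an isopropyl group, O1 on a double bond, and S3 on a single bond. S3 is the second sulfur, and it links S4 to C8. C8 is a benzylic carbon with two hydrogens, one of them H8, and its benzene ring carries a trifluoromethyl group para to C8. O1 bears no hydrogen in the reactant. H8 is the atom that travels, from C8 across to O1. The reacting atoms form a ring of five atoms at the saddle point: O1, S4, S3, C8 and H8. Cleaving S3-S4 splits the molecule in two. S4-O1 drops to a single bond, and C8-S3 rises to a double bond. New on the sulfenic acid side, `CC(C)[S:4][OH:1]`, is the hydroxyl group: O1 now bears the former H8, and S4 bears only the isopropyl group and O1. New on the other side, `FC(F)(F)c1ccc([CH:8]=[S:3])cc1`, is the carbon-sulfur double bond: C8 now bears one hydrogen, the ring and a terminal S3. Gas phase, electronic energies, barriers from the reactant at its lowest located minimum; the geometries come from B3LYP-D3(BJ)/def2-SVP. Between M06-2X/def2-TZVP and ωB97M-V/def2-TZVP this step's barrier moves by +2.4 kcal/mol: from 23.6 kcal/mol to 26.0 kcal/mol. The median move among 96 steps of its class computed alike is +2.1 kcal/mol; between +1.8 kcal/mol and +2.2 kcal/mol fall eight of ten moves: this step lies over the upper end of that span. For a next step of this class computed alike, add the class's median to its barrier at M06-2X/def2-TZVP and allow 0.3 kcal/mol either way for the barrier at ωB97M-V/def2-TZVP: in the class itself that held for eight of ten or more of the steps. Before anything is added, this step's two barriers stand 2.4 kcal/mol apart; the sum with the median, 25.7 kcal/mol, is 0.3 kcal/mol off, within the allowance; the allowance is the greater distance from the median to an end of the span, so a step past the end nearer the median may still lie within it. The 96 steps counted do not include this step.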